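`C1CC1[N+:1](=[CH2:9])[O-:3].c1coc([C:2]#[CH:5])n1`

Notes on one cycloaddition series, a nitrone onto an oxazolyl alkyne. Every member has the same alkyne, `[CH:5]#[C:2]c1ncco1`: an oxazole ring sits on C2 and a lone hydrogen on C5. The nitrone side keeps a bare methylene end at C9 and an oxygen at O3, both bonded to N1, and N1 carries the group that varies. The cyclopropyl case as drawn: `C1CC1[N+:1](=[CH2:9])[O-:3].c1coc([C:2]#[CH:5])n1>>c1coc([C:2]2=[CH:5][O:3][N:1](C3CC3)[CH2:9]2)n1`. The other three nitrones are `C=[N+]([O-])CC(=O)OC` for the (methoxycarbonyl)methyl member, `C=[N+]([O-])c1ccccc1` for the phenyl member and `C=[N+]([O-])C(C)(C)C` for the tert-butyl member.

The bond changes are the same throughout. C9-C2 forms, O3-C5 forms, C2-C5 drops from a triple to a double bond, and C9-N1 drops to a single bond. Five atoms make up the ring at the transition state: C9, C2, C5, O3 and N1. The varied group stays outside that ring, attached at N1, and neither new bond touches N1. Sorted as drawn, three members join N1 through a saturated carbon: cyclopropyl through a carbon of its three-membered ring, (methoxycarbonyl)methyl through a methylene that carries the ester group, and tert-butyl through a carbon bearing three methyl groups. The phenyl member stands apart, with a benzene ring carbon directly on N1.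

The forecaster reasoned that the filled orbital of the nitrone would reach into the empty orbital of the alkyne. Extra density on C9 and O3 should then ease the reaction, while anything that withdrew it or stabilised the flat reactant should hinder it. The forecaster expected that tert-butyl would give the lowest barrier, since a pure inductive donor would push density onto those atoms and leave the reactant unstabilised. Cyclopropyl should sit slightly above it, because its bent bonds could conjugate weakly and that stabilisation would be given up as N1 pyramidalised. The ester one carbon away should act as an inductive acceptor, which would put the (methoxycarbonyl)methyl member higher still. Phenyl should have the highest barrier, because full conjugation would delocalise the charge and stabilise the flat reactant most, and all of that would be lost at the transition state.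

For the numbers, unless something else is named, an energy here is an electronic energy at ωB97M-V/def2-TZVP on geometries from B3LYP-D3(BJ)/def2-SVP in the gas phase and a barrier is counted from the separated molecules. Now the barriers. The blind forecast that the barriers would rise in the order the tert-butyl member, the cyclopropyl member, the (methoxycarbonyl)methyl member and the phenyl member does not hold: in rising order of the barrier in electronic energy above the separated molecules at ωB97M-V/def2-TZVP//B3LYP-D3(BJ)/def2-SVP in the gas phase: the phenyl member, 5.2 kcal/mol; the (methoxycarbonyl)methyl member, 7.3 kcal/mol, and the tert-butyl member, 7.4 kcal/mol, about the same; the cyclopropyl member, 10.4 kcal/mol. That leaves a range of 5.2 kcal/mol between the lowest and the highest value of the barrier in electronic energy above the separated molecules at ωB97M-V/def2-TZVP//B3LYP-D3(BJ)/def2-SVP in the gas phase in the series.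

Next, the reaction energies. In rising order of the reaction energy in electronic energy between the separate, relaxed molecules of the two sides at ωB97M-V/def2-TZVP//B3LYP-D3(BJ)/def2-SVP in the gas phase: the phenyl member, -59.5 kcal/mol, and the (methoxycarbonyl)methyl member, -59.3 kcal/mol, about the same; the cyclopropyl member, -57.5 kcal/mol; the tert-butyl member, -56.4 kcal/mol. Does the reaction energy go along with the barrier here?

Among the four members, in three of the four pairs that differ in both, the lower barrier in electronic energy above the separated molecules at ωB97M-V/def2-TZVP//B3LYP-D3(BJ)/def2-SVP in the gas phase goes with the lower reaction energy between the separate, relaxed molecules of the two sides, in the other one with the higher; in one further pair the barrier differs though the reaction energy does not.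

On to the saddle point itself. For what comes next, charges are IAO charges and bond orders are Wiberg bond orders in the IAO basis, at B3LYP-D3(BJ)/def2-SVP. The transition state is early in all four members.

How far has each new bond come? C9-C2 stands at 30% of its change in bond order at the transition state of the cyclopropyl member, and O3-C5 stands at 29% of its change in bond order. At the transition state of the cyclopropyl member, C9-C2 and O3-C5 are about equally far along. Next pair: C9-C2 stands at 28% of its change in bond order at the transition state of the (methoxycarbonyl)methyl member, and O3-C5 stands at 30% of its change in bond order. O3-C5 and C9-C2 are about equally far along at the transition state of the (methoxycarbonyl)methyl member. Moving to the aromatic group on N1: C9-C2 stands at 28% of its change in bond order at the transition state of the phenyl member, and O3-C5 stands at 27% of its change in bond order. The remaining pair: C9-C2 stands at 31% of its change in bond order at the transition state of the tert-butyl member, and O3-C5 stands at 30% of its change in bond order.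

Then one length, that of the new bond O3-C5. In rising order of the length of O3-C5 at the transition state: the (methoxycarbonyl)methyl member, 2.06 Å, and the cyclopropyl member, 2.06 Å, and the tert-butyl member, 2.06 Å, about the same; the phenyl member, 2.13 Å.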